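The reactant `C/[C:8]([C:9](N)=[C:5]=O)=[CH:2]\N` is an open chain of four reacting carbons. C5 is the central carbon of a ketene unit: it carries a doubly bonded oxygen and is doubly bonded to C9. C9 bears an amino group and is singly bonded to C8. C8 bears a methyl group and is doubly bonded to C2, and C2 carries a hydrogen and a second amino group. The two chain ends, C2 and C5, have no bond to each other.

The product `C[C:8]1=[C:9](N)[C:5](=O)[CH:2]1N` is a cyclobutenone. C2 and C5 are now joined, so a ring has closed. C5 keeps its oxygen as a ring carbonyl, C2 keeps its amino group, and the ring double bond lies between the methyl-bearing carbon and the amino-bearing carbon.

The bond changes can be read from the two drawings. C2-C5 forms. C9-C5 drops to a single bond. C9-C8 rises to a double bond. C8-C2 drops to a single bond. At the transition state the reacting atoms form a ring of four atoms.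

Three things are open. How high is the climb? Where on the path does the transition state lie? Do the four bonds change in one go or in separate stages?

Two conventions come before any number. For the energies, the level is B3LYP-D3(BJ)/def2-SVP in the gas phase and the energies are given in electronic energy, unless something else is named; a barrier is counted from the minimum at the reactant end of the path. For the bonding, bond orders are Wiberg bond orders in the IAO basis and charges are IAO charges.

The place to look in the molecule is the gap between the two chain ends, where the new ring bond has to appear. 25% into the stretch of the path in which the bonds change, the electronic energy at B3LYP-D3(BJ)/def2-SVP in the gas phase stands at 14.1 kcal/mol above the minimum at the reactant end of the path; C2-C5 is 2.38 Å long (bond order 0.17).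

Where does the top of the path come? In the calculation, the transition state comes at 42% of the stretch of the path in which the bonds change. By the measure of bond progress, judged by how far the bond changes have come, the transition state is early.

How high is that top? The path itself has a barrier of 18.0 kcal/mol in electronic energy above the minimum at the reactant end of the path at B3LYP-D3(BJ)/def2-SVP in the gas phase. A single-point energy on the same geometries yields a barrier of 20.7 kcal/mol in electronic energy above the minimum at the reactant end of the path at ωB97M-V/def2-TZVP//B3LYP-D3(BJ)/def2-SVP in the gas phase.

What about the sequence of the four bond changes? The computed bond orders show that along the path the bonds change in one stage.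

Beyond the top, the thing to look at is again the distance between C2 and C5 and the bond order that goes with it. 51% into the stretch of the path in which the bonds change, the electronic energy at B3LYP-D3(BJ)/def2-SVP in the gas phase stands at 16.7 kcal/mol above the minimum at the reactant end of the path; C2-C5 is 2.04 Å long (bond order 0.52).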